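The bonds to be made and broken are read from the labelled reaction: `CC(=O)O[C:4]1=[C:3](C(F)(F)F)[C@@H:6]2CC[C@H:9]1[C:7]2=[O:5]>>CC(=O)O[C:4]1=[CH:9]CC[CH:6]=[C:3]1C(F)(F)F.[C-:7]#[O+:5]`. The step drawn here, read from left to right, is a cheletropic loss of carbon monoxide from a cyclic ketone to a diene.

C6-C7 and C9-C7 are the two bonds that break, and the drawing marks no bond as new between atoms that were apart in the reactant. The reactant is a bridged bicyclic ketone, a six-membered carbon ring spanned by a one-atom carbonyl bridge. That bridge is C7, doubly bonded to O5 and singly to the bridgehead carbons C6 and C9, each of which carries one hydrogen. C6 is attached to C3, which bears the trifluoromethyl group; C9 is attached to C4, which bears the acetoxy group through its ester oxygen. C3 and C4 share the one carbon-carbon double bond of the reactant. Two molecules stand on the product side. One is the diene `CC(=O)O[C:4]1=[CH:9]CC[CH:6]=[C:3]1C(F)(F)F`, a six-membered ring with two carbon-carbon double bonds, in which C6 and C9 are the outer ends of the diene and C3 and C4 its inner carbons. The other is carbon monoxide, `[C-:7]#[O+:5]`, made of C7 and O5 alone, with a formal negative charge on C7 and a formal positive charge on O5. In the drawing, C6-C3 rises to a double bond and C4-C9 rises to a double bond, while C3-C4 drops to a single bond. C7-O5 rises to a triple bond.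

The class is one in which one molecule becomes two; the level is B3LYP-D3(BJ)/def2-SVP in the gas phase, for geometries and harmonic frequencies too; both reaction energies are taken between the separate, relaxed molecules of the two sides, the reactant side's energy being taken off the product side's; free energies are for ideal gases at 298.15 K, each species at 1 atm. For this step the calculation gives a reaction energy of 10.7 kcal/mol in electronic energy and of -3.8 kcal/mol in free energy: its correction is -14.5 kcal/mol. -11.7 kcal/mol is the entropy term by itself: splitting one molecule into two trades vibration for translation and rotation; the remaining -2.8 kcal/mol of the correction comes from zero-point energy and thermal enthalpy. Class aside, over 8,144 computed steps in which one molecule becomes two, none larger than 24 non-hydrogen atoms, -15.1 kcal/mol is the median correction, and from -17.1 kcal/mol to -13.3 kcal/mol lie four in five; without a class to go by, the estimate is the electronic reaction energy less 15.1 kcal/mol, give or take 2.0 kcal/mol. The margin is too narrow for some kinds of splitting, though, which take off about 18 kcal/mol. In this one class 454 steps are counted: median correction -14.8 kcal/mol, four fifths of them between -15.3 kcal/mol and -14.1 kcal/mol; the step told here stands inside that range. On a further step of the class the estimate of the reaction energy in free energy is its electronic reaction energy less 14.8 kcal/mol, give or take 0.7 kcal/mol, as far as that range reaches from the median; a margin here is on the correction alone, not on the reaction energy's own accuracy. Worked on this step, the rule by the count of molecules gives -4.4 kcal/mol; computed: -3.8 kcal/mol; 0.6 kcal/mol apart, inside the count's margin of 2.0 kcal/mol. The class's rule on this step: 10.7 kcal/mol less 14.8 kcal/mol gives -4.1 kcal/mol, 0.3 kcal/mol from the computed -3.8 kcal/mol, inside the class's margin of 0.7 kcal/mol; on this step the class's rule is the closer of the two.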